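What could the forecaster see, and what not? It saw the two reactants, `N/[C:8](=[N:3]/[H])[CH3:6]` and `[H]/[N:1]=[N:7]/N`, the two products, `N[N:7]([NH2:1])[CH3:6]` and `N[C:8]#[N:3]`, and the list of bonds that change. It saw no number of the calculation.

What do the drawings alone say? The methyl carbon C6 is bonded to C8 in the reactant and to N7 in the product: C6-C8 breaks and C6-N7 forms. The hydrogen H3 sits on N3 in the reactant and on N1 in the product: H3-N3 breaks and N1-H3 forms. The six reacting atoms make a ring at the saddle point.

Where did the forecaster see the difficulty? The forecaster reasoned that the transfer of the methyl group would be the hard part. It reasoned that the migrating carbon would have two long, weak partial bonds, one to each neighbour. The forecaster argued that such a transfer should want its three atoms close to a line, which a ring of six would not offer. The forecaster judged that the hydrogen transfer should be easy, but it thought that this would not make up for the poor overlap at the carbon. A very high barrier was therefore expected.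

What did it expect of the geometry? The forecaster thought that the two bonds to the methyl carbon should be long and alike in length. The forecaster inferred from a near balance of bond making and bond breaking that the transition state would be central.

What does the saddle point look like? The calculation gives N1-H3 at 1.06 Å and C6-N7 at 2.41 Å and H3-N3 at 1.68 Å and C6-C8 at 2.37 Å at the transition state.

How far has each bond changed there? A word on the measures comes in at this place: the charges are IAO charges and the bond orders are of Wiberg's kind, in the IAO basis, at B3LYP-D3(BJ)/def2-SVP on the data set's geometries. For the two bonds to hydrogen, N1-H3 has made 80% of its change in bond order at the transition state, and H3-N3 has made 83% of its change in bond order. For the two bonds to the methyl carbon, C6-C8 has made 70% of its change in bond order, and C6-N7 has made 33% of its change in bond order. Between these two, at the transition state, C6-C8 is further along than C6-N7. Over all of them, on average the four forming and breaking bonds stand at 67% of their change in bond order at the transition state.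

How high is the saddle point? On the convention: energies are given in electronic energy at B3LYP-D3/TZVP in the gas phase, unless something else is named, and a barrier is counted from the separate reactants, each as the data set optimised it on its own. Bond orders and charges are ours, at B3LYP-D3(BJ)/def2-SVP on the geometries of the RGD1 data set; the energies are that set's own, at B3LYP-D3/TZVP; the set assigned the saddle point to this reaction with a trained classifier, and it reports no path followed from it at a DFT level. The calculation gives a 72.0 kcal/mol barrier in electronic energy at B3LYP-D3/TZVP in the gas phase (above the separate reactants, each as the data set optimised it on its own). Between the two sides it gives a 15.2 kcal/mol reaction energy in electronic energy at B3LYP-D3/TZVP in the gas phase (between the molecules of the two sides, each as the data set optimised it on its own). For the way back it gives a 56.8 kcal/mol reverse barrier in electronic energy at B3LYP-D3/TZVP in the gas phase (above the separate products, each as the data set optimised it on its own).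

What became of the forecast, item by item? On the barrier: the blind forecast of 65.0 kcal/mol for the barrier in electronic energy at B3LYP-D3/TZVP in the gas phase (above the separate reactants, each as the data set optimised it on its own) was 7.0 kcal/mol too low. On the forming bond to the methyl carbon: the blind forecast of 2.10 Å for C6-N7 at the transition state was 0.31 Å too short. On the breaking bond to the methyl carbon: the forecast of 2.10 Å for C6-C8 was 0.27 Å too short. On the position of the saddle point: the blind forecast that the transition state would be central does not hold: this is a late transition state.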